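`C[C@@H]1[O:4][C@@H:3]1[CH:5](C)C`

The question is which bonds change in this step and what barrier it carries in two kinds of calculation. On C3 of the epoxide `C[CH:5](C)[C@H:3]1[O:4][C@H]1C` sit the hydrogen H3 and an isopropyl group, whose central carbon is C5, and next to C3 lies the ring oxygen O4; the reaction as drawn is `C[C@@H]1[O:4][C@@H:3]1[CH:5](C)C>>C[C@@H]1[O+:4]=[C-:3]1.C[CH2:5]C`. Steps of two public data sets, computed anew, with the same pattern of forming, breaking and order-changing bonds between the same elements make up its class. The reactant is a three-membered ring of C3, O4 and one further carbon, and that further carbon carries a methyl group and a hydrogen. C3 is thus a ring carbon with two substituents outside the ring, H3 and C5. C5 in turn bears two methyl groups and a hydrogen of its own. O4 has no substituent beyond its two ring carbons, and every atom of the reactant is drawn neutral. Four bonds change, and each of them ends at C3 or C5. Two bonds break: C3-H3 and C5-C3. One bond forms: C5-H3. H3 thus passes from C3 to C5 in the same step, and the isopropyl group departs from the ring as a separate molecule, the propane `C[CH2:5]C`. The fourth change lies in the ring: C3-O4 rises to a double bond. The ring product `C[C@H]1[C-:3]=[O+:4]1` keeps its three ring atoms, now with a formal positive charge on O4 and a formal negative charge on C3, which bears no substituent. The methyl-bearing ring carbon keeps its methyl group and its hydrogen. At the saddle point three of the four named atoms, C3, H3 and C5, form a ring, and C3-O4 lies outside it. Geometries from B3LYP-D3(BJ)/def2-SVP; on them electronic energies in the gas phase, barriers from the minimum at the reactant end of the path. Between B3LYP/def2-SVP and B3LYP-D3(BJ)/def2-SVP this step's barrier moves by -0.6 kcal/mol: from 89.6 kcal/mol to 89.0 kcal/mol. Among the 223 steps of its class computed alike the median move is -0.3 kcal/mol; between -0.6 kcal/mol and +0.2 kcal/mol lie eight of ten: this step lies at the lower edge of that span. Between B3LYP/def2-SVP and B3LYP-D3(BJ)/def2-SVP the class's median move is small, -0.3 kcal/mol: on a next step of this class computed alike it is the allowance that counts: 0.5 kcal/mol around the barrier at B3LYP/def2-SVP with the median added, as in eight of ten or more of these steps. For this step too the sum came within the allowance: 89.3 kcal/mol, 0.3 kcal/mol from its barrier at B3LYP-D3(BJ)/def2-SVP; without the median added the miss is 0.6 kcal/mol; this step is itself among the 223 steps counted.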